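I start with the drawing and nothing else: `O=[C:1]=[CH:7]/[CH:3]=[C:4](/c1ccccc1)[CH:8]=[CH2:2]>>O=[C:1]1[CH2:2][CH:8]=[C:4](c2ccccc2)[CH:3]=[CH:7]1`. On the left, the oxygen sits on C1, and C1 has double bonds to that oxygen and to C7. So C1 is a ketene carbon, and C7 next to it carries one hydrogen. C7 is joined to C3, which also carries one hydrogen. C3 is double-bonded to C4. The phenyl group stands on C4 and on no other atom of the chain. C8 is next to C4 and carries one hydrogen. C8 is double-bonded to C2, and C2 is a methylene end with two hydrogens. I commit to that reading.

I count the chain: C1, C7, C3, C4, C8, C2. That makes six carbons in a row, with the oxygen and the phenyl group outside the row. The two ends of the row are C1 and C2. On the right those two ends are bonded, so a six-membered ring closes. C1 now carries the oxygen as a ketone. C2 has kept its two hydrogens as a ring methylene. The phenyl group is still on C4.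

As drawn, from left to right, this step is a six-electron ring closure of a dienylketene to a cyclohexa-2,4-dienone.

Now the bookkeeping. One new bond forms, C1-C2, and nothing breaks. The rest is a shift of double bonds along the ring. C7-C3 rises to a double bond. C4-C8 rises to a double bond. C1-C7 drops to a single bond. C3-C4 drops to a single bond. C8-C2 drops to a single bond. The carbon-oxygen bond is drawn double on both sides. That gives six bonds on my list.

What should all this cost? From the structures alone, the forecaster reasoned that a ketene end would make this closure much easier than that of a hydrocarbon triene. It reasoned that C1 would be strongly electrophilic. The forecaster argued that C2 could attack C1 without the full twisting such a triene would need. It expected a low barrier from this. The forecaster also judged that the closure would be clearly exothermic, since a cumulene would be traded for a sigma bond and a conjugated ketone. It concluded that so exothermic a closure should have an early transition state. The forecaster pictured one concerted stage with no intermediate. It expected bond formation and the pi reorganization to run together.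

Now I walk the path from the reactant end. What follows is electronic energy at B3LYP-D3(BJ)/def2-SVP in the gas phase wherever nothing else is named, with each barrier counted from the minimum at the reactant end of the path. Charges are IAO charges and bond orders are Wiberg bond orders in the IAO basis. I watch one thing above all, the gap between C1 and C2. 6% into the stretch of the path in which the bonds change, the electronic energy at B3LYP-D3(BJ)/def2-SVP in the gas phase stands at 3.3 kcal/mol above the minimum at the reactant end of the path; C1-C2 is 2.53 Å long (bond order 0.08).

Next question. Where on the path is the top of the climb? The transition state comes at 38% of the stretch of the path in which the bonds change. The blind forecast that the transition state would be early holds: judged by how far the bond changes have come, the transition state is early.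

How tall is that climb? It comes out as a 6.7 kcal/mol barrier in electronic energy above the minimum at the reactant end of the path at B3LYP-D3(BJ)/def2-SVP in the gas phase. Beside it stands a 10.6 kcal/mol barrier in electronic energy above the minimum at the reactant end of the path at ωB97M-V/def2-TZVP//B3LYP-D3(BJ)/def2-SVP in the gas phase. For the height, the blind forecast of 13.0 kcal/mol for the barrier in electronic energy above the minimum at the reactant end of the path at B3LYP-D3(BJ)/def2-SVP in the gas phase came out 6.3 kcal/mol too high.

I go on past the saddle point. The atoms to watch stay C1 and C2. 96% into the stretch of the path in which the bonds change, the electronic energy at B3LYP-D3(BJ)/def2-SVP in the gas phase stands at 20.8 kcal/mol below the minimum at the reactant end of the path; C1-C2 is 1.64 Å long (bond order 0.90). At 96% of that stretch the path is not yet at its end: the energy there lies 7.8 kcal/mol above the minimum at the product end of the path. The step has a reaction energy in electronic energy between the minima at the two ends of the path at B3LYP-D3(BJ)/def2-SVP in the gas phase that comes to -28.6 kcal/mol.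

How many stages does the whole path have? The blind forecast that the path would run in one stage holds: the path runs in one stage.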